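Start with what the drawing settles. The methyl member reacts as `C/[CH:4]=[CH:5]/[CH:9]=[CH2:8].Fc1cccc([CH:2]=[O:7])c1>>C[C@H:4]1[CH:5]=[CH:9][CH2:8][O:7][C@H:2]1c1cccc(F)c1`, and the methylthio member as `CS/[CH:4]=[CH:5]/[CH:9]=[CH2:8].Fc1cccc([CH:2]=[O:7])c1>>CS[C@H:4]1[CH:5]=[CH:9][CH2:8][O:7][C@H:2]1c1cccc(F)c1`. Both share the aldehyde `[O:7]=[CH:2]c1cccc(F)c1`, whose carbonyl carbon C2 carries the fluorinated aryl ring, and both dienes end in a bare methylene carbon, C8. Two bonds form, C4-C2 and C8-O7, and the product holds a ring of six atoms. C2-O7, C4-C5 and C8-C9 drop to single bonds, and C5-C9 rises to a double bond. The one change sits on a reacting atom: C4 carries a methyl group in `C=C/C=C/C` and a methylthio group in `C=C/C=C/SC`.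

What should that change do to the barrier? The forecaster reasoned that both groups would act as donors and that the methylthio group would be the stronger one. The forecaster argued that the sulfur lone pair would conjugate with the diene and would raise its occupied orbital more than a methyl group could. The forecaster expected the penalty from the size of the methylthio group to leave that electronic advantage in place. The forecaster expected the methylthio member to have the lower barrier, and it guessed the size of the gap from the place of the group on C4.

The setting, unless another is named: electronic energy, ωB97M-V/def2-TZVP//B3LYP-D3(BJ)/def2-SVP, the gas phase, with a barrier measured from the separated molecules. On the direction of the effect, the blind forecast that the methylthio member would have the lower barrier holds: the barrier in electronic energy above the separated molecules at ωB97M-V/def2-TZVP//B3LYP-D3(BJ)/def2-SVP in the gas phase for the methylthio member, 24.2 kcal/mol, is lower than that for the methyl member, 25.3 kcal/mol. The blind forecast of 1.5 kcal/mol for the gap by which the methylthio member would lie below the other, both barriers taken in electronic energy above the separated molecules at ωB97M-V/def2-TZVP//B3LYP-D3(BJ)/def2-SVP in the gas phase, came out 0.4 kcal/mol too large, which counts as a hit. Stated from one member to the other, the barrier in electronic energy above the separated molecules at ωB97M-V/def2-TZVP//B3LYP-D3(BJ)/def2-SVP in the gas phase of the methyl member lies 1.1 kcal/mol above that of the methylthio member. And at the level of the geometries? The barrier in electronic energy above the separated molecules at B3LYP-D3(BJ)/def2-SVP in the gas phase for the methyl member, 20.1 kcal/mol, is higher than that for the methylthio member, 17.2 kcal/mol.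

The barriers leave open what differs at each transition state. By bond order is meant the Wiberg bond order in the IAO basis, at B3LYP-D3(BJ)/def2-SVP. The question begins at the changed atom, with the new bond C4-C2. How far has it come? The share of its change in bond order that C4-C2 has made at the transition state of the methylthio member, 34%, is smaller than that at the transition state of the methyl member, 44%. C8 carries no group. How far has C8-O7 come? The share of its change in bond order that C8-O7 has made at the transition state of the methyl member, 46%, is smaller than that at the transition state of the methylthio member, 55%. How do the two bonds stand against each other within each member? At the transition state of the methylthio member, C4-C2 is less advanced than C8-O7, while at the transition state of the methyl member, C8-O7 and C4-C2 are about equally far along. How evenly do they change? The synchronicity at the transition state of the methylthio member, 0.76, is smaller than that at the transition state of the methyl member, 0.98. What of the two bonds on average? The mean share of their change in bond order that the two forming bonds have made at the transition state of the methylthio member, 44%, and that at the transition state of the methyl member, 45%, are about the same. Where on the path does the saddle point sit? The transition state is central in both members. And where does the step end? The reaction energy in electronic energy between the separate, relaxed molecules of the two sides at ωB97M-V/def2-TZVP//B3LYP-D3(BJ)/def2-SVP in the gas phase for the methylthio member, -23.9 kcal/mol, and that for the methyl member, -23.5 kcal/mol, are about the same.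

Does the barrier go along with the share of its change that C4-C2 has made?

In this pair the lower barrier in electronic energy above the separated molecules at ωB97M-V/def2-TZVP//B3LYP-D3(BJ)/def2-SVP in the gas phase goes with the smaller share of its change in bond order that C4-C2 has made at the transition state.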